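Let me start with the drawing. `COC(=O)C[C@:5]1(C)[CH2:4][N:9](C)[C:7]1=O>>COC(=O)C[C:5](C)=[CH2:4].C[N:9]=[C:7]=O` On the left I see a ring of four atoms, closed by a carbonyl carbon and a nitrogen. C7 is that carbonyl carbon. N9 is the ring nitrogen, and it carries a methyl group. C4 is a plain methylene. C5 carries a methyl group and a methylene that leads on to the ester group.

On the right I see two molecules. The ester chain stays with C5 and C4 in one of them. N9 and C7 leave in the other, with the carbonyl oxygen still on C7. I commit to the bond changes now. C5-C7 breaks. C4-N9 breaks. C5-C4 rises to a double bond. N9-C7 rises to a double bond.

As drawn, from left to right, this step is a [2+2] cycloreversion of a beta-lactam to an alkene and an isocyanate.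

Now the energy. What does it cost to reach the saddle point, and what does the whole step cost? I fix my reference. The level is B3LYP-D3(BJ)/def2-SVP in the gas phase, the energies are given in electronic energy and a barrier is counted from the reactant at its lowest located minimum, unless something else is named. The saddle point and the minima on both sides were optimised at this level. Every other level here is a single point on those geometries.

How high is the saddle point? The calculation finds a barrier of 57.2 kcal/mol at B3LYP-D3(BJ)/def2-SVP in the gas phase, in electronic energy, above the reactant at its lowest located minimum. For the whole step I note a reaction energy of 19.2 kcal/mol at B3LYP-D3(BJ)/def2-SVP in the gas phase, in electronic energy, between the separate, relaxed molecules of the two sides.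

I keep the structures and change the level. How far does the barrier shift? And what becomes of the reaction energy? The single points give a barrier of 63.1 kcal/mol at PBE0-D3(BJ)/def2-SVP//B3LYP-D3(BJ)/def2-SVP in the gas phase, in electronic energy, above the reactant at its lowest located minimum. From B3LYP-D3(BJ)/def2-SVP to PBE0-D3(BJ)/def2-SVP//B3LYP-D3(BJ)/def2-SVP the barrier, counted from the reactant at its lowest located minimum, rises by 5.9 kcal/mol; both barriers are in electronic energy in the gas phase. For the whole step I write down a reaction energy of 27.9 kcal/mol at PBE0-D3(BJ)/def2-SVP//B3LYP-D3(BJ)/def2-SVP in the gas phase, in electronic energy, between the separate, relaxed molecules of the two sides.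

I ask the same two questions once more. On these geometries I get a barrier of 65.5 kcal/mol at ωB97X-D/def2-SVP//B3LYP-D3(BJ)/def2-SVP in the gas phase, in electronic energy, above the reactant at its lowest located minimum. From B3LYP-D3(BJ)/def2-SVP to ωB97X-D/def2-SVP//B3LYP-D3(BJ)/def2-SVP the barrier, counted from the reactant at its lowest located minimum, rises by 8.3 kcal/mol; both barriers are in electronic energy in the gas phase. For the whole step I note a reaction energy of 25.7 kcal/mol at ωB97X-D/def2-SVP//B3LYP-D3(BJ)/def2-SVP in the gas phase, in electronic energy, between the separate, relaxed molecules of the two sides. Outside that comparison, ωB97M-V/def2-TZVP, which benchmarks usually find more accurate, gives this step a barrier of 58.8 kcal/mol on the same geometries. For steps of this kind ωB97M-V/def2-TZVP puts the reaction energy about 6 kcal/mol lower than ωB97X-D/def2-SVP does, which would make it about +20 kcal/mol for this step.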